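Notes to self on this step, with its labels: `[CH2:4]=[S+:6][O-:5].CCC(=O)/[CH:7]=[CH:2]\C>>CCC(=O)[C@@H:7]1[CH2:4][S:6][O:5][C@@H:2]1C`.

At first sight the forecaster reasoned that the terminal oxygen O5 would carry the negative charge and that the carbon C4 would be electron poor. As drawn, from left to right, this step is a 1,3-dipolar cycloaddition of a sulfine (a thiocarbonyl oxide) to an alkene. Partner A is `[CH2:4]=[S+:6][O-:5]`, which bears C4, O5 and S6, and partner B is `C/[CH:2]=[CH:7]\C(=O)CC`, which bears C2 and C7.

Reading the drawing: in partner A, S6 stands between C4 and O5. In partner B, C7 carries the propanoyl group and C2 carries the methyl group, with a double bond between them. Two bonds form, C4-C7 and O5-C2, so a ring closes. C7-C2 drops to a single bond, and C4-S6 drops to a single bond as well. The product is `CCC(=O)[C@@H:7]1[CH2:4][S:6][O:5][C@@H:2]1C`, a five-membered ring of C7, C4, S6, O5 and C2.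

Back to the forecast. The forecaster expected the ketone to polarise the alkene. It reasoned that C2 would be the electrophilic end and that C7 would hold the larger share of the occupied pi density. The forecaster thought the O5-C2 contact would be the more charge-driven of the two, and it expected that bond to be further advanced at the transition state. O5-C2 should therefore be the shorter forming bond there. For the barrier, the forecaster reasoned that a sulfine would be no especially strong dipole and that the disubstituted alkene with its methyl group would add to the cost. The forecaster reasoned that the ring would be only partly closed and that the alkene would be largely intact at the transition state. It concluded that the transition state would be central.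

Now the calculation. Unless something else is named, an energy here is an electronic energy at ωB97M-V/def2-TZVP on geometries from B3LYP-D3(BJ)/def2-SVP in the gas phase, and a barrier is counted from the complex of the two partners. Start with what it costs to bring the partners into shape: the electronic distortion energy of partner A at B3LYP-D3(BJ)/def2-SVP in the gas phase, 13.4 kcal/mol, is larger than that of partner B, 7.6 kcal/mol. Set against this stands an electronic interaction energy of -15.0 kcal/mol between the two distorted partners at the transition state at B3LYP-D3(BJ)/def2-SVP in the gas phase. For the climb from the isolated partners, the calculation has a barrier of 6.1 kcal/mol in electronic energy above the separated molecules at B3LYP-D3(BJ)/def2-SVP in the gas phase. The number for the main question is a barrier of 21.0 kcal/mol in electronic energy above the complex of the two partners at ωB97M-V/def2-TZVP//B3LYP-D3(BJ)/def2-SVP in the gas phase. The blind forecast of 18.0 kcal/mol for the barrier in electronic energy above the complex of the two partners at ωB97M-V/def2-TZVP//B3LYP-D3(BJ)/def2-SVP in the gas phase came out 3.0 kcal/mol too low. Past the saddle point, the step ends with a -31.6 kcal/mol reaction energy in electronic energy between the minima at the two ends of the path at ωB97M-V/def2-TZVP//B3LYP-D3(BJ)/def2-SVP in the gas phase.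

Next, the geometry of the saddle point. The optimised structure has C4-C7 measuring 2.30 Å at the transition state. The forecast of 2.35 Å for C4-C7 came out 0.05 Å too long, which counts as a hit. The oxygen contact comes out as O5-C2 measuring 2.08 Å. The forecast of 2.05 Å for O5-C2 came out 0.03 Å too short, which counts as a hit. For scale, the finished ring has C4-C7 measuring 1.54 Å at the product end of the path and O5-C2 measuring 1.42 Å.

How far have the bonds come? By bond order is meant the Wiberg bond order in the IAO basis, by charge the IAO charge, at B3LYP-D3(BJ)/def2-SVP. For the forming pair, the bond order of C4-C7 at the transition state, 0.34, and that of O5-C2, 0.35, are about the same. In terms of progress, C4-C7 has covered 34% of the way to its product bond order at the transition state, and O5-C2 has covered 37% of the way to its product bond order. At the transition state, O5-C2 and C4-C7 are about equally far along. The path has a single stage, and along the path O5-C2 and C4-C7 change together. The bonds already present in the partners appear as C4-S6 with a bond order of 1.40 at the transition state, C7-C2 with a bond order of 1.42 and S6-O5 with a bond order of 1.13. On average the two forming bonds stand at 35% of their change in bond order. On the look of the saddle point, the blind forecast that the transition state would be central does not hold: this is an early transition state.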